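`CC[n:2]1[n:8][cH:5][n:1][n:7]1>>CC[N-:2][N+:8]#[CH:5].[N:1]#[N:7]`

`c1cncc(-[n:2]2[n:8][cH:5][n:1][n:7]2)c1>>c1cncc([N-:2][N+:8]#[CH:5])c1.[N:1]#[N:7]`

The two reactions drawn here belong to one class: read from left to right, each is a loss of dinitrogen from a 2-substituted tetrazole to a nitrile imine.

The single change between the two structures is the group on N2: an ethyl group in the ethyl member, a 3-pyridyl group in the 3-pyridyl member. Everything else in the two reactants is drawn alike. Each one is built on a five-membered ring of four nitrogens and one carbon, running N2, N8, C5, N1, N7 and back to N2, with one hydrogen on C5. The ethyl group is a two-carbon chain, bonded to N2 through its methylene end. The 3-pyridyl group is a six-membered ring with one ring nitrogen, bonded to N2 through a ring carbon that has one further ring carbon between it and that nitrogen. In both members two ring bonds break, C5-N1 and N2-N7, and no bond forms between atoms that were unbonded. Note for later: N2 is one of the atoms that loses a bond, and the varied group sits directly on it and stays there in the product. One product is dinitrogen, made of N1 and N7, drawn with a triple bond. The other carries the varied group on N2, which has a negative formal charge. N2 is joined to N8, which has a positive formal charge, and C5 is triple-bonded to N8 and keeps its hydrogen.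

Two barriers that lie 1.0 kcal/mol or less apart count as too close to call; the energies at both levels rest on the geometries optimised at B3LYP-D3(BJ)/def2-SVP; all barriers here are electronic energies in the gas phase; both members' barriers are counted from the reactant at its lowest located minimum.

At B3LYP/def2-SVP the barrier is 46.2 kcal/mol for the ethyl member and 38.9 kcal/mol for the 3-pyridyl member: the two lie 7.3 kcal/mol apart, and the 3-pyridyl member has the lower barrier.

The ethyl member comes to a barrier of 46.1 kcal/mol at B3LYP-D3(BJ)/def2-SVP, the 3-pyridyl member to one of 39.2 kcal/mol; the gap is 6.9 kcal/mol, and the lower barrier is the 3-pyridyl member's.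

From B3LYP/def2-SVP to B3LYP-D3(BJ)/def2-SVP the ethyl member's barrier moves by -0.1 kcal/mol and the 3-pyridyl member's by +0.3 kcal/mol; the 3-pyridyl member's barrier less the ethyl member's makes a gap of -7.3 kcal/mol before the change and of -6.9 kcal/mol after, a move of 0.4 kcal/mol.

For the 46 pairs counted in this class, which 46 reactions make up, the sizes of the moves have these medians: 0.3 kcal/mol for a barrier, 0.2 kcal/mol for a gap; for eight of ten gaps the move is 0.4 kcal/mol or less; of the 25 pairs whose gap is called at B3LYP/def2-SVP, the order at B3LYP-D3(BJ)/def2-SVP is the same in 23, the reverse in none and too close to call in 2; the count takes in this pair too.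

Should a further pair of this class come up, the gap at B3LYP-D3(BJ)/def2-SVP is usually found within 0.4 kcal/mol of the gap at B3LYP/def2-SVP; against a gap's 0.2 kcal/mol, a barrier's own median move is 0.3 kcal/mol: more, but not twice as much; how true either level is lies outside these numbers.

For this pair the gap's move is 0.4 kcal/mol: within the 0.4 kcal/mol that covers eight cases of ten; and the order stands: the lower barrier is the 3-pyridyl member's at B3LYP/def2-SVP and at B3LYP-D3(BJ)/def2-SVP.

How often such an estimate holds was counted on some computed cases of the class; for further cases it may hold less often.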